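`C=C/[CH:5]=[N+:4](/C)[O-:8].CO[C:1](C)=[CH2:3]`

One group is all I change, and it sits on C1. The alkene is `CO[C:1](C)=[CH2:3]` in one reaction and `C[C:1](CO)=[CH2:3]` in the other. In the methoxy partner an oxygen sits directly on C1. In the hydroxymethyl partner a carbon sits on C1, and the oxygen hangs on that carbon. Both alkenes also keep a methyl group on C1. The dipole is the same in both, `C=C/[CH:5]=[N+:4](/C)[O-:8]`.

Now the reactions as drawn: `C=C/[CH:5]=[N+:4](/C)[O-:8].CO[C:1](C)=[CH2:3]>>C=C[C@@H:5]1[N:4](C)[O:8][CH2:3][C@:1]1(C)OC` and `C=C/[CH:5]=[N+:4](/C)[O-:8].C[C:1](CO)=[CH2:3]>>C=C[C@@H:5]1[N:4](C)[O:8][CH2:3][C@:1]1(C)CO`. C5-C1 forms. O8-C3 forms. C5-N4 and C1-C3 each drop to a single bond. A ring of five atoms closes. C1 gains a bond, so the changed group stands right on a reacting atom, and not somewhere out at the edge.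

What does this swap do to the barrier? Where does each reaction end? I need energies for both questions. What follows is electronic energy at ωB97M-V/def2-TZVP on geometries from B3LYP-D3(BJ)/def2-SVP in the gas phase, with each barrier counted from the separated molecules, wherever nothing else is named. The members are compared by their endo transition states, and the exo ones are left out. Endo and exo go by the alkene's methyl group here, and not by the group that is varied. I start with the barrier: going from the methoxy member to the hydroxymethyl member lowers the barrier in electronic energy above the separated molecules at ωB97M-V/def2-TZVP//B3LYP-D3(BJ)/def2-SVP in the gas phase by 7.0 kcal/mol, from 26.6 kcal/mol to 19.6 kcal/mol.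

Now I look inside each transition state. By bond order is meant the Wiberg bond order in the IAO basis, by charge the IAO charge, at B3LYP-D3(BJ)/def2-SVP. As for its place on the path, the transition state is central in both members. I start at C5-C1, the bond on the changed atom. How far has it come in each member, and how far has O8-C3 come? The two members are about the same in the share of its change in bond order that C5-C1 has made, the share of its change in bond order that O8-C3 has made and the charge on O8, all at the transition state. How do those two bonds stand against each other in the hydroxymethyl member? O8-C3 and C5-C1 are about equally far along at the transition state of the hydroxymethyl member.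

So I turn to the atoms. What charge sits on C1, the atom that bears the group? The charge on C1 at the transition state of the hydroxymethyl member, -0.05 e, is more negative than that at the transition state of the methoxy member, 0.16 e. I move along the alkene to its other end. The charge on C3 at the transition state of the methoxy member, -0.24 e, is more negative than that at the transition state of the hydroxymethyl member, -0.21 e. Then the carbon that meets C1: the calculation places -0.06 e on C5 at the transition state of the methoxy member and -0.04 e on C5 at the transition state of the hydroxymethyl member.

Now the end of the path, with the ring closed. The reaction energy in electronic energy between the separate, relaxed molecules of the two sides at ωB97M-V/def2-TZVP//B3LYP-D3(BJ)/def2-SVP in the gas phase for the hydroxymethyl member, -31.6 kcal/mol, is lower than that for the methoxy member, -21.3 kcal/mol.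

I go back to the barriers once again, this time on the geometry step alone. The barrier in electronic energy above the separated molecules at B3LYP-D3(BJ)/def2-SVP in the gas phase for the methoxy member, 21.5 kcal/mol, is higher than that for the hydroxymethyl member, 15.3 kcal/mol.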